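The bonds to make and break can be read off the atom labels of `C[C@H:5]1[S:3][CH:1]=[C:7]1c1ccc(C(F)(F)F)cc1>>C/[CH:5]=[C:7](\c1ccc(C(F)(F)F)cc1)[CH:1]=[S:3]`. As drawn, from left to right, this step is a four-electron ring opening of a 2H-thiete. S3-C5 breaks, and it is the one connection between atoms that is lost. No pair of atoms that stands apart in the reactant ends up joined in the product; the other changes are changes of bond type between atoms already bonded. The reactant is a four-membered ring of one sulfur and three carbons, with one carbon-carbon double bond inside it. On the labelled drawing, S3 is bonded to C5 and C1, C1 is double-bonded to C7, and C7 is singly bonded to C5. C5 is the saturated ring carbon: it bears a methyl group and one hydrogen, and it is drawn as a stereocentre. C1 bears one hydrogen. C7 bears the aryl group, a phenyl ring with a trifluoromethyl group para to the point of attachment. The product is an open chain: a thioaldehyde with a carbon-carbon double bond next to the thiocarbonyl carbon. S3 has one neighbour in the product, where it had two in the ring. S3-C1 rises to a double bond. C7-C5 rises to a double bond. C1-C7 drops to a single bond. The stereocentre at C5 is gone, and C5 is now an alkene carbon. The drawing sets its methyl group cis to the aryl group across C7-C5. All energies are electronic energies in the gas phase; by reaction energy is meant the difference between the reactant and the product, each at its lowest located minimum; the two levels differ in how the energy is computed, not in the structures: the geometries are those of B3LYP-D3(BJ)/def2-SVP. At M06-2X/def2-TZVP this step's reaction energy is -0.2 kcal/mol; at ωB97M-V/def2-TZVP it is 0.1 kcal/mol: a shift of +0.3 kcal/mol; the two levels give the reaction energy opposite signs. Over 106 counted steps of this class, shifts run from +0.6 kcal/mol to +2.1 kcal/mol in eight cases of ten, with a median of +1.4 kcal/mol; among those counted, this step lies under that span. For a further step in this class, the estimate of the reaction energy at ωB97M-V/def2-TZVP is the value at M06-2X/def2-TZVP plus 1.4 kcal/mol, with a margin of 0.8 kcal/mol (how far that span reaches from its median); such a margin covers the move from one level to the other and says nothing of the error left at the second; a margin of more than half the median (0.8 kcal/mol on 1.4 kcal/mol) leaves the sign of the shift settled in eight cases of ten and its size open between +0.6 kcal/mol and +2.1 kcal/mol: what carries over is which way, not how far. For this step the rule yields -0.2 kcal/mol plus 1.4 kcal/mol, that is 1.2 kcal/mol, against 0.1 kcal/mol at ωB97M-V/def2-TZVP, a gap of 1.1 kcal/mol, outside the margin; the rule aside, only 0.3 kcal/mol separates the value at M06-2X/def2-TZVP from the value at ωB97M-V/def2-TZVP: the estimate lies further off than that.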